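Which groups sit on the reacting atoms and next to them can be read from the drawing: `C[c:8]1o[c:7](C)[cH:3][cH:2]1.COC[C:9](C)=[S:4]>>COC[C@:9]1(C)[C@@:8]2(C)O[C@:7](C)([CH:3]=[CH:2]2)[S:4]1`.

As drawn, from left to right, this step is a hetero-Diels-Alder reaction of a diene with a thiocarbonyl compound.

What does the diene carry? It is a furan ring, with its oxygen between C7 and C8. Each of these two carbons bears a methyl group. C2, joined to C8, and C3, joined to C7, bear one hydrogen each.

What does the thiocarbonyl compound carry? Its carbon C9 is double-bonded to S4 and bears a methyl group and a methoxymethyl group. S4 has no other partner.

Which bonds are new on the product side? C8-C9 is a new bond, and C7-S4 is a new bond. Two bonds form, and no bond breaks.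

What becomes of the double bonds? C9-S4 drops to a single bond. C8-C2 drops to a single bond, C3-C7 drops to a single bond, and C2-C3 rises to a double bond.

What stands on the right? One bicyclic molecule. A ring of six atoms runs through C8, C2, C3, C7, S4 and C9, and the oxygen bridges C7 and C8 across that ring.

Reaction energies are differences between the separate, relaxed molecules of the two sides; the comparison is of electronic energies in the gas phase; the geometries come from B3LYP-D3(BJ)/def2-SVP and stay the same at both levels.

From B3LYP-D3(BJ)/def2-SVP to ωB97M-V/def2-TZVP this step's reaction energy goes from -10.9 kcal/mol to -15.0 kcal/mol; that is a shift of -4.1 kcal/mol.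

Within the class, over 160 counted steps, the same change of level shifts the reaction energy by -3.8 kcal/mol in the median, by -5.9 kcal/mol to -1.6 kcal/mol in eight of ten; among those counted, this step lies inside that span.

With a further step of this class in hand, the class's rule gives that step's reaction energy at ωB97M-V/def2-TZVP as the one at B3LYP-D3(BJ)/def2-SVP less 3.8 kcal/mol, usually to within 2.2 kcal/mol (how far that span reaches from its median); the margin is on the shift between the two levels alone, not on how accurate either level is; a margin of more than half the median (2.2 kcal/mol on 3.8 kcal/mol) leaves the sign of the shift settled in eight cases of ten and its size open between -5.9 kcal/mol and -1.6 kcal/mol: what carries over is which way, not how far.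

Worked on this step, -10.9 kcal/mol less 3.8 kcal/mol makes -14.7 kcal/mol; the calculation at ωB97M-V/def2-TZVP has -15.0 kcal/mol, a gap of 0.3 kcal/mol, inside the margin; without the median shift the two values lie 4.1 kcal/mol apart.

How often such an estimate holds was counted on some computed cases of the class; for further cases it may hold less often.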